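Student: In this ring contraction, where along the path does the top of the barrier come, and how high is it?

Start with what the drawing shows. The reactant `NC1=CCC(=O)N1N` is a five-membered ring; with labels it is `N[C:4]1=[CH:5]C[C:3](=O)[N:8]1N`. C3 is the carbonyl carbon of the ring and is bonded to the ring nitrogen N8, which also carries an amino group. C4 is bonded to N8, bears an amino group of its own and is double-bonded to C5. A methylene group links C5 to C3. The product `N/[N:8]=[C:4](\N)[C@H:5]1C[C:3]1=O` has a three-membered ring made of C5, that methylene carbon and C3, and C3 keeps its carbonyl oxygen. Reading one drawing against the other, N8-C3 breaks and C3-C5 forms. N8-C4 rises to a double bond, and C4-C5 drops to a single bond. The reacting atoms C3, C5, C4 and N8 make up a ring of four atoms at the transition state.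

A forecaster who saw only these structures reasoned as follows. It reasoned that the reactant gives up the conjugation of its amide and of its amino-substituted double bond, and that the product would get only a small carbonyl-bearing ring and a hydrazone unit in return. The step was therefore expected to cost much energy, and the transition state should then come late. The forecaster thought that the amide bond N8-C3 was the weakest link and that the amino group on C4 would help to push it open. It expected this bond to stretch ahead of the closure of C3-C5, with C5 capturing an acyl-like C3 afterwards. The forecaster pictured a flat region between the two events, so the path should run in two stages through its one transition state. The barrier was expected to be very high.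

Now walk along the computed path. Two conventions are needed for that: unless something else is named, an energy here is an electronic energy at B3LYP-D3(BJ)/def2-SVP in the gas phase, and a barrier is counted from the minimum at the reactant end of the path, and by bond order is meant the Wiberg bond order in the IAO basis, by charge the IAO charge.

Look at the two bonds to C3 at the start of the stretch: at 1% of the stretch of the path in which the bonds change the electronic energy at B3LYP-D3(BJ)/def2-SVP in the gas phase is 17.3 kcal/mol above the minimum at the reactant end of the path, with C3-C5 at 2.29 Å (bond order 0.01), N8-C3 at 1.44 Å (1.01).

Next, keep your eye on the same two distances at the top of the path. There, at 74% of that stretch the energy is 63.3 kcal/mol, with C3-C5 at 1.77 Å (bond order 0.55), N8-C3 at 2.13 Å (0.29).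

On the placement of that top, the blind forecast that the transition state would be late holds: judged by how far the bond changes have come, the transition state is late.

What of the sequence of the two bonds? The forecast that N8-C3 would change before C3-C5 along the path has the numbers leaning its way: the bond orders at the transition state put N8-C3 ahead, though the lead is not large enough on every measure for a firm call.

The forecast that the path would run in two stages does not hold: the path runs in one stage.

That leaves the height. For the path itself the calculation finds a barrier of 63.3 kcal/mol in electronic energy above the minimum at the reactant end of the path at B3LYP-D3(BJ)/def2-SVP in the gas phase. On the same geometries, the second functional yields a barrier of 63.2 kcal/mol in electronic energy above the minimum at the reactant end of the path at ωB97M-V/def2-TZVP//B3LYP-D3(BJ)/def2-SVP in the gas phase. Set against the computed value, the blind forecast of 60.0 kcal/mol for the barrier in electronic energy above the minimum at the reactant end of the path at B3LYP-D3(BJ)/def2-SVP in the gas phase was 3.3 kcal/mol too low.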